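Where between its two ends does the saddle point of this step lie? The step as drawn: `CC(C)(C)[C:7](=[CH2:5])[CH+:4]/[CH:2]=[CH:3]/C(F)(F)F>>CC(C)(C)[C+:7]1[CH2:5][C@@H:3](C(F)(F)F)[CH:2]=[CH:4]1`

As drawn, from left to right, this step is a 4 pi electrocyclic ring closure of a pentadienyl cation.

Labels, for my own later sake. C5 is the terminal methylene carbon, double-bonded to C7, and C7 carries the tert-butyl group. C7 is joined to C4, the carbon with the formal positive charge. C4 is joined to C2, and C2 is double-bonded to C3, which carries the trifluoromethyl group. The product is drawn with a five-membered ring and with its formal positive charge on the carbon that bears the tert-butyl group.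

One bond forms: C5-C3. As drawn, C5-C7 drops to a single bond, C2-C3 drops to a single bond, and C4-C2 rises to a double bond. The two carbons that meet are C5, with two hydrogens, and C3, with one hydrogen and the trifluoromethyl group.

How long is C5-C3 at the saddle point? The optimised structure has C5-C3 at 2.43 Å at the transition state, to be read beside C5-C3 at 1.54 Å at the product end of the path.

By bond order is meant the Wiberg bond order in the IAO basis, by charge the IAO charge, at B3LYP-D3(BJ)/def2-SVP. How far has the new bond come? The structure shows C5-C3 with a bond order of 0.28 at the transition state. C5-C3 stands at 19% of its change in bond order. And the bonds of the chain? They come in as C4-C2 with a bond order of 1.39, C5-C7 with a bond order of 1.46 and C2-C3 with a bond order of 1.51. This is an early transition state.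

Does the charge on either end of the new bond move on the way there? The methylene carbon has a charge of -0.11 e on C5 at the reactant end of the path, and then a charge of -0.13 e on C5 at the transition state. The carbon with the trifluoromethyl group has a charge of -0.06 e on C3 at the reactant end of the path, and then a charge of -0.08 e on C3 at the transition state.

Now the height of the climb. The level is B3LYP-D3(BJ)/def2-TZVP//B3LYP-D3(BJ)/def2-SVP in the gas phase and the energies are given in electronic energy, unless something else is named; a barrier is counted from the reactant at its lowest located minimum. In the calculation, the barrier in electronic energy above the reactant at its lowest located minimum in the gas phase, always with the saddle point and the minima on both sides as optimised at B3LYP-D3(BJ)/def2-SVP, comes to 5.7 kcal/mol at B3LYP-D3(BJ)/def2-SVP, 5.4 kcal/mol at B3LYP-D3(BJ)/6-31G(d), 5.8 kcal/mol at M06-2X/def2-TZVP, 4.4 kcal/mol at PBE0-D3(BJ)/def2-TZVP and 6.1 kcal/mol at B3LYP-D3(BJ)/def2-TZVP.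

A change of medium comes next: in the calculation, going from the gas phase to the SMD (solvation model based on density) continuum model of acetonitrile at B3LYP-D3(BJ)/def2-SVP, in electronic energy, moves the barrier, counted from the reactant at its lowest located minimum, by 0.2 kcal/mol, which counts as about the same.

Where does the step end? The calculation closes with a reaction energy in electronic energy between the separate, relaxed molecules of the two sides at B3LYP-D3(BJ)/def2-TZVP//B3LYP-D3(BJ)/def2-SVP in the gas phase that comes to -29.9 kcal/mol. For steps of this kind the more reliable ωB97M-V/def2-TZVP puts the reaction energy about 7 kcal/mol lower than B3LYP-D3(BJ)/def2-TZVP does, which would make it about -37 kcal/mol for this step.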